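`CC(C)/[CH:7]=[S+:8]/[O-:2].O=C[CH:6]=[CH2:4]>>CC(C)[C@H:7]1[S:8][O:2][CH2:4][C@@H:6]1C=O`

`CC(C)/[CH:7]=[S+:8]/[O-:2].O=C(C(F)(F)F)[CH:6]=[CH2:4]>>CC(C)[C@H:7]1[S:8][O:2][CH2:4][C@@H:6]1C(=O)C(F)(F)F`

The two reactions drawn here belong to one class: read from left to right, each is a 1,3-dipolar cycloaddition of a sulfine (a thiocarbonyl oxide) to an alkene.

Same in the formyl member and the trifluoroacetyl member: the sulfine, with an isopropyl group and one hydrogen on C7, a double bond from C7 to S8, and O2 on S8. Formal plus on S8, formal minus on O2. The three atoms C7, S8 and O2 are the dipole. Also shared: the alkene unit, a methylene end C4 double-bonded to C6, with one hydrogen on C6.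

Bonds, for both at once: two bonds form, C7-C6 and O2-C4. No bond is drawn as breaking. C7-S8 drops to a single bond, and C6-C4 drops to a single bond. The formal charges are gone in the drawn products.

The one change is the group on C6. The formyl member has a formyl group there; the trifluoroacetyl member has a carbonyl carbon bearing a trifluoromethyl group. In both, the group's carbonyl carbon is bonded directly to C6, an atom that takes a new bond, C7-C6.

Products: each is a saturated five-membered ring running C7, S8, O2, C4, C6 and back to C7, with sulfur bonded to oxygen in the ring. The isopropyl group stays on C7, and the formyl or trifluoroacetyl group stays on the neighbouring C6. Both C7 and C6 are stereocentres as drawn.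

The numbers compared are electronic energies in the gas phase; gaps of 1.0 kcal/mol or less are left uncalled; no structure is optimised anew for either level: the geometries are those of B3LYP-D3(BJ)/def2-SVP; either member's barrier starts from the separated molecules. The members are compared by their exo transition states, and the endo ones are left out.

The formyl member comes to a barrier of 15.4 kcal/mol at M06-2X/def2-TZVP, the trifluoroacetyl member to one of 13.7 kcal/mol, a gap of 1.7 kcal/mol with the trifluoroacetyl member as the lower.

At ωB97M-V/def2-TZVP one finds a barrier of 16.1 kcal/mol for the formyl member and of 14.5 kcal/mol for the trifluoroacetyl member; between the two lies a gap of 1.6 kcal/mol, the trifluoroacetyl member being the lower.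

Going from M06-2X/def2-TZVP to ωB97M-V/def2-TZVP, the barrier of the formyl member moves by +0.7 kcal/mol, that of the trifluoroacetyl member by +0.8 kcal/mol: the gap (the trifluoroacetyl member's barrier less the formyl member's) goes from -1.7 kcal/mol to -1.6 kcal/mol and so moves by 0.1 kcal/mol.

Across 481 counted pairs of 378 reactions in this class, the median size of a barrier's move is 0.3 kcal/mol, that of a gap's move 0.2 kcal/mol; 0.4 kcal/mol or less holds for eight of ten gaps; among the 337 pairs with a called gap at M06-2X/def2-TZVP the order is the same at ωB97M-V/def2-TZVP for 320, the other way round for none and too close to call for 17; this pair is one of those counted.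

Where a further pair of the class comes in, carry the gap over from M06-2X/def2-TZVP to ωB97M-V/def2-TZVP unchanged and allow 0.4 kcal/mol, which covers eight cases of ten; a single barrier moves further, though by less than twice as much: 0.3 kcal/mol in the median against 0.2 kcal/mol; how true either level is lies outside these numbers.

The gap of this pair moves by 0.1 kcal/mol, which lies within the 0.4 kcal/mol of eight in ten; the order of the two holds, with the trifluoroacetyl member the lower at M06-2X/def2-TZVP as at ωB97M-V/def2-TZVP.

How often such an estimate holds was counted on some computed cases of the class; for further cases it may hold less often.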